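`Cc1ccc([C:8]2=[CH:1][CH:5]=[CH:3][C@@:4]2(C)[CH:9]=O)cc1`

A formyl group and a methyl group share C4, and a para-tolyl group sits on the neighbouring ring carbon C8: `Cc1ccc([C:8]2=[CH:1][CH:5]=[CH:3][C@@:4]2(C)[CH:9]=O)cc1>>Cc1ccc([C@:8]2([CH:9]=O)[CH:1]=[CH:5][CH:3]=[C:4]2C)cc1`.

The step drawn here, read from left to right, is a [1,5]-sigmatropic shift of an acyl group around a cyclopentadiene ring.

What is the reactant? It is a cyclopentadiene, a five-membered carbon ring that runs C8, C1, C5, C3, C4 and back to C8. C8-C1 and C5-C3 are its double bonds, with the single bond C1-C5 between them. C1, C5 and C3 carry one hydrogen each. C4 is the one saturated ring carbon and a stereocentre, with C3, C8, the methyl group and the formyl group as its four substituents.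

What sits at the carbon that changes partners? C9 is the formyl carbon, with one hydrogen and a doubly bonded oxygen, and in the reactant its one bond to the ring is to C4. C9-C4 breaks and C9-C8 forms, and C4 and C8 are directly bonded ring neighbours.

What happens to the double bonds of the ring? C8-C1 drops to a single bond, and C5-C3 drops to a single bond. C1-C5 rises to a double bond, and C4-C3 rises to a double bond.

What is new in the product? C8 is now the saturated ring carbon and the stereocentre, bearing the para-tolyl group and the formyl group, while C4 bears the methyl group.

The two barriers are taken from the reactant at its lowest located minimum; one level serves throughout, B3LYP-D3(BJ)/def2-SVP in the gas phase, for geometries and harmonic frequencies too; in this class one molecule passes through the saddle point. No vibration is ever at rest; what all of them keep at absolute zero is the zero-point energy, and its change enters the barrier. A barrier of 16.2 kcal/mol with zero-point energy stands beside this step's electronic barrier of 17.3 kcal/mol: the correction is -1.1 kcal/mol. Four in five corrections among 222 counted steps of this class fall between -1.5 kcal/mol and -0.9 kcal/mol; the median is -1.3 kcal/mol; the step told here lies inside that range. To estimate a further step of this class, take 1.3 kcal/mol off its electronic barrier and expect to be within 0.4 kcal/mol, as for at least four in five counted steps. Here: 16.0 kcal/mol with the median correction, 16.2 kcal/mol by the calculation: 0.2 kcal/mol apart, inside the margin.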